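What has to change in `C[CH:2](OC[C:6](O)=[O:9])[OH:7]>>C[C:2](OC[CH:6](O)[OH:9])=[O:7]`, and how far does the barrier of this step move between two kinds of calculation?

Let us take the bonds in turn. C6-H2 and O9-H7 have to be made, while C2-H2 and O7-H7 have to be broken. The bonds that change in this step: a carbon-hydrogen bond forms, a hydrogen-oxygen bond forms, a carbon-hydrogen bond breaks, a hydrogen-oxygen bond breaks, a carbon-oxygen single bond becomes a double bond and a carbon-oxygen double bond becomes a single bond; the members of its class, steps that start from one molecule, drawn from two public data sets and recomputed here, share this pattern. For the class it counts which bonds change and which of them share an atom, nothing else in the molecule; no member has more than 10 non-hydrogen atoms.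

Now look at the drawing. The reactant is one open-chain molecule with two functional ends, linked by an ether oxygen and a methylene group. C2 is a hemiacetal carbon: it bears a methyl group, H2, the ether oxygen and the hydroxyl oxygen O7, which carries H7. C6 is the carbon of a carboxylic acid: it bears the methylene group, a hydroxyl group and the doubly bonded O9. At the saddle point the reacting atoms form a ring of six atoms: C2, O7, H7, O9, C6 and H2. The product is an ester of acetic acid, with O7 as the doubly bonded oxygen on C2. Its other end is a carbon, C6, that bears H2 and two hydroxyl groups, one of them the new O9-H7.

The geometries come from B3LYP-D3(BJ)/def2-SVP; the barriers, electronic energies in the gas phase, count from the minimum at the reactant end of the path. 47.2 kcal/mol at B3LYP/def2-SVP, 46.6 kcal/mol at B3LYP-D3(BJ)/def2-SVP: this step's barrier moves by -0.6 kcal/mol between the two. In its class, 80 steps computed alike, the same change comes to -0.5 kcal/mol in the median and to between -1.2 kcal/mol and +0.1 kcal/mol in eight of ten: this step lies inside that span. In the median the class hardly moves, by -0.5 kcal/mol: what matters is the allowance; the barrier at B3LYP-D3(BJ)/def2-SVP of a next step computed alike is estimated by its barrier at B3LYP/def2-SVP with the class's median added, give or take 0.7 kcal/mol: in the class itself that held for eight of ten or more of the steps. With nothing added this step's barrier at B3LYP/def2-SVP lies 0.6 kcal/mol from the one at B3LYP-D3(BJ)/def2-SVP; the class's median brings it to 46.7 kcal/mol, which is 0.1 kcal/mol off: within the allowance. This step is one of the 80 steps counted.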